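Take the step as drawn: `CC[N:4]=[N+:8]=[N-:6].C[C:9]#[C:2]C(F)F>>CC[n:4]1[n:8][n:6][c:2](C(F)F)[c:9]1C`. What sits at the reacting atoms? On the azide, N4 carries the ethyl group, N8 is the central nitrogen with the formal positive charge, and N6 is the terminal nitrogen with the formal negative charge and no substituent. On the alkyne, C9 carries a methyl group, C2 carries a difluoromethyl group, and C9-C2 is the triple bond between them. The step drawn here, read from left to right, is a 1,3-dipolar cycloaddition of an azide to an alkyne. Which bonds have to form? You join the two ends of the azide to the two alkyne carbons: N4 bonds to C9 and N6 bonds to C2. What happens to the bonds already there? N4-N8, N8-N6 and C9-C2 all become bonds of a new ring. And what do you get? You get a neutral five-membered ring of three nitrogens and two carbons, in which N4 bears the ethyl group, C9 the methyl group and C2 the difluoromethyl group. Barriers from the complex of the two partners, in electronic energy, in the gas phase, on geometries optimised at B3LYP-D3(BJ)/def2-SVP. 20.8 kcal/mol at B3LYP-D3(BJ)/def2-SVP, 23.4 kcal/mol at ωB97M-V/def2-TZVP: this step's barrier moves by +2.6 kcal/mol between the two. For that change the class's median is +3.9 kcal/mol over 34 steps computed alike; eight of ten lie between +3.1 kcal/mol and +5.0 kcal/mol; this step lies under the lower end of that span. What carries over to a next step computed alike is the barrier at B3LYP-D3(BJ)/def2-SVP plus the class's median, with an allowance of 1.1 kcal/mol, as an estimate of the barrier at ωB97M-V/def2-TZVP: of the steps counted, eight of ten or more bear that out. 2.6 kcal/mol is this step's miss with nothing added, 1.3 kcal/mol its miss with the median added (20.8 kcal/mol gives 24.7 kcal/mol, against 23.4 kcal/mol at ωB97M-V/def2-TZVP); the second is outside the allowance. None of the 34 steps counted is this step.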